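Which groups stand on the atoms that have to react? The first molecule, `CC[C:4]#[N+:1][CH2-:2]`, has its reacting part in the chain C2, N1, C4: C2 is a bare methylene end, N1 in the middle carries no group at all, and C4 at the other end bears an ethyl group. The second molecule, `CCC/[CH:7]=[CH:8]/C`, has its double bond between C7 and C8, drawn trans, with a propyl group on C7 and a methyl group on C8. Each of these two alkene carbons also keeps one hydrogen.

What has to be known next is which end of the chain meets which end of the double bond, and the drawing allows two answers. On path 1, `CC[C:4]#[N+:1][CH2-:2].CCC/[CH:7]=[CH:8]/C>>CCC[C@H:7]1[CH2:2][N:1]=[C:4](CC)[C@@H:8]1C`, C4-C8 forms and C2-C7 forms in the same step. On path 2, `CC[C:4]#[N+:1][CH2-:2].CCC/[CH:7]=[CH:8]/C>>CCC[C@@H:7]1[C:4](CC)=[N:1][CH2:2][C@H:8]1C`, C4-C7 forms and C2-C8 forms in the same step. On both paths C7-C8 drops to a single bond and N1-C4 drops to a double bond. Both products as drawn hold a five-membered ring with one carbon-nitrogen double bond in it. The ring of path 1 joins C4 to the methyl-bearing C8, and the ring of path 2 joins C4 to the propyl-bearing C7.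

What could one say from these structures with no calculation at hand? The forecaster reasoned that the alkene would offer almost no electronic bias and that C7 and C8 would look alike to the chain. It reasoned that any selection would then have to come from the size of the groups beside the forming bonds. The forecaster pictured path 1 with the bare C2 reaching the propyl-bearing C7 and the ethyl-bearing C4 meeting the methyl-bearing C8. It reasoned that path 2 would bring the two larger partners together at C4 and C7, and that the ethyl and propyl groups would stand close at the transition state. The forecaster expected that path 1 would have the lower barrier.

Energies are given in electronic energy at ωB97M-V/def2-TZVP//B3LYP-D3(BJ)/def2-SVP in the gas phase and a barrier is counted from the separated molecules, unless something else is named. As for the barriers, the blind forecast that path 1 would have the lower barrier does not hold: the barrier in electronic energy above the separated molecules at ωB97M-V/def2-TZVP//B3LYP-D3(BJ)/def2-SVP in the gas phase on path 1, 8.6 kcal/mol, and that on path 2, 8.6 kcal/mol, are about the same.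

How close is close, and does a rounded figure hide a gap? Set side by side, the barrier in electronic energy above the separated molecules at ωB97M-V/def2-TZVP//B3LYP-D3(BJ)/def2-SVP in the gas phase of path 2 and that of path 1 lie 0.0 kcal/mol apart, which counts as about the same. Path 1 and path 2 lie too close to name a winner.

The next thing to ask is what the two transition states look like, and the measure for that needs defining: the bond orders are of Wiberg's kind, in the IAO basis, at B3LYP-D3(BJ)/def2-SVP. How far have the new bonds come on path 1? C4-C8 stands at 24% of its change in bond order at the transition state of path 1, and C2-C7 stands at 24% of its change in bond order. Is one of the two new bonds further on than its partner? C2-C7 and C4-C8 are about equally far along at the transition state of path 1. Path 2 raises the same question about its own pair of bonds. C4-C7 stands at 24% of its change in bond order at the transition state of path 2, and C2-C8 stands at 24% of its change in bond order. For this pair, C4-C7 and C2-C8 are about equally far along at the transition state of path 2.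

Where on the way from the molecules to the ring do these saddle points stand? The transition state is early in both paths. Do the paths part in how their bonds are made? The two paths are about the same in the mean share of their change in bond order that the two forming bonds have made and the synchronicity, all at the transition state.

That leaves the other end of the path. Does the product side tell the two rings apart? The reaction energy in electronic energy between the separate, relaxed molecules of the two sides at ωB97M-V/def2-TZVP//B3LYP-D3(BJ)/def2-SVP in the gas phase on path 1, -76.8 kcal/mol, and that on path 2, -76.9 kcal/mol, are about the same.

One check remains: what do the two barriers look like at the level that supplied the geometries? The barrier in electronic energy above the separated molecules at B3LYP-D3(BJ)/def2-SVP in the gas phase on path 1, 5.8 kcal/mol, and that on path 2, 5.8 kcal/mol, are about the same.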